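`N#C[C:9]#[N+:2][O-:8].CC[CH:1]=[S:6]`

At the saddle point of this step the reacting atoms form a ring of five atoms: C9, N2 and O8 from one molecule, C1 and S6 from the other. The step as drawn is `N#C[C:9]#[N+:2][O-:8].CC[CH:1]=[S:6]>>CC[C@H:1]1[O:8][N:2]=[C:9](C#N)[S:6]1`. As drawn, from left to right, this step is a 1,3-dipolar cycloaddition of a nitrile oxide to a thiocarbonyl group. Read the two sides with care. C9 carries the cyano group on both sides, and C1 carries the ethyl group. C9-S6 and O8-C1 are new bonds, C9-N2 drops to a double bond, and S6-C1 drops to a single bond.

The saddle point and the minima on both sides were optimised at B3LYP-D3(BJ)/def2-SVP, and every other level here is a single point on those geometries. A careful reader wants three things settled. How high is the saddle point? How much energy separates the two sides? What becomes of each number at another level?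

What follows is electronic energy at B3LYP-D3(BJ)/def2-SVP in the gas phase, with each barrier counted from the separated molecules, wherever nothing else is named. For the first question, the calculation gives a 2.6 kcal/mol barrier above the separated molecules, in electronic energy at B3LYP-D3(BJ)/def2-SVP in the gas phase. For the second, the step carries a -39.9 kcal/mol reaction energy between the separate, relaxed molecules of the two sides, in electronic energy at B3LYP-D3(BJ)/def2-SVP in the gas phase.

Now test the third, and begin by changing the basis set and keeping the functional, which leads to B3LYP-D3(BJ)/6-31G(d). This single point yields a 2.1 kcal/mol barrier above the separated molecules, in electronic energy at B3LYP-D3(BJ)/6-31G(d)//B3LYP-D3(BJ)/def2-SVP in the gas phase. The two sides now stand at a -42.8 kcal/mol reaction energy between the separate, relaxed molecules of the two sides, in electronic energy at B3LYP-D3(BJ)/6-31G(d)//B3LYP-D3(BJ)/def2-SVP in the gas phase. From B3LYP-D3(BJ)/def2-SVP to B3LYP-D3(BJ)/6-31G(d)//B3LYP-D3(BJ)/def2-SVP the barrier, counted from the separated molecules, moves by 0.5 kcal/mol: the two values count as about the same; both barriers are in electronic energy in the gas phase.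

What happens if the basis set of the optimisation stays and the functional changes? That question leads to ωB97X-D/def2-SVP. The saddle point here carries a 6.4 kcal/mol barrier above the separated molecules, in electronic energy at ωB97X-D/def2-SVP//B3LYP-D3(BJ)/def2-SVP in the gas phase. Between the two sides lies a -45.2 kcal/mol reaction energy between the separate, relaxed molecules of the two sides, in electronic energy at ωB97X-D/def2-SVP//B3LYP-D3(BJ)/def2-SVP in the gas phase. From B3LYP-D3(BJ)/def2-SVP to ωB97X-D/def2-SVP//B3LYP-D3(BJ)/def2-SVP the barrier, counted from the separated molecules, rises by 3.8 kcal/mol; both barriers are in electronic energy in the gas phase.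

The next level, ωB97M-V/def2-TZVP, differs from the geometry's own in functional and in basis set at once. Its single point comes to a 5.7 kcal/mol barrier above the separated molecules, in electronic energy at ωB97M-V/def2-TZVP//B3LYP-D3(BJ)/def2-SVP in the gas phase. For the two sides it has a -49.9 kcal/mol reaction energy between the separate, relaxed molecules of the two sides, in electronic energy at ωB97M-V/def2-TZVP//B3LYP-D3(BJ)/def2-SVP in the gas phase. From B3LYP-D3(BJ)/def2-SVP to ωB97M-V/def2-TZVP//B3LYP-D3(BJ)/def2-SVP the barrier, counted from the separated molecules, rises by 3.1 kcal/mol; both barriers are in electronic energy in the gas phase.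

Two levels remain, one functional with two basis sets, and each needs its own check. What does M06-2X/6-31G(d) say? It reports a 5.9 kcal/mol barrier above the separated molecules, in electronic energy at M06-2X/6-31G(d)//B3LYP-D3(BJ)/def2-SVP in the gas phase. The two sides stand at a -50.7 kcal/mol reaction energy between the separate, relaxed molecules of the two sides, in electronic energy at M06-2X/6-31G(d)//B3LYP-D3(BJ)/def2-SVP in the gas phase. From B3LYP-D3(BJ)/def2-SVP to M06-2X/6-31G(d)//B3LYP-D3(BJ)/def2-SVP the barrier, counted from the separated molecules, rises by 3.3 kcal/mol; both barriers are in electronic energy in the gas phase. And M06-2X/6-311+G(d,p)? The last single point brings a 6.8 kcal/mol barrier above the separated molecules, in electronic energy at M06-2X/6-311+G(d,p)//B3LYP-D3(BJ)/def2-SVP in the gas phase. Its entry for the two sides is a -48.0 kcal/mol reaction energy between the separate, relaxed molecules of the two sides, in electronic energy at M06-2X/6-311+G(d,p)//B3LYP-D3(BJ)/def2-SVP in the gas phase. From B3LYP-D3(BJ)/def2-SVP to M06-2X/6-311+G(d,p)//B3LYP-D3(BJ)/def2-SVP the barrier, counted from the separated molecules, rises by 4.2 kcal/mol; both barriers are in electronic energy in the gas phase.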